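`CO[C:1](C)=[C:7]=O.COC(C)=[C:5]=[O:4]`

On the left, a methyl group and a methoxy group sit on C1, and next to it stands C7, the central carbon of a ketene, which carries its oxygen. The second molecule is the same ketene, `COC(C)=C=O`, but here the reacting atoms are C5, its central carbon, and O4, the oxygen on C5; the carbon next to C5 bears a methyl group and a methoxy group of its own. The reaction as drawn is `CO[C:1](C)=[C:7]=O.COC(C)=[C:5]=[O:4]>>CO/C(C)=[C:5]1/[C@@:1](C)(OC)[C:7](=O)[O:4]1`. The step drawn here, read from left to right, is a [2+2] cycloaddition of two ketenes to a 4-alkylidene beta-lactone (the diketene type).

The product is `CO/C(C)=[C:5]1\[O:4][C:7](=O)[C@:1]1(C)OC`. C1-C5 forms, between the carbon with the methyl and methoxy groups in one ketene and the central carbon of the other. C7-O4 forms, between the central carbon of the C1 ketene and the oxygen of the other. C1-C7 drops to a single bond, and C5-O4 drops to a single bond as well. The new ring has four atoms: three carbons and one oxygen. In the product, C1 bears four different groups and is drawn as a stereocentre. C7 is the carbonyl carbon of the lactone. C5 carries a double bond out of the ring, to the carbon with the methyl and methoxy groups.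

The energies are electronic, in the gas phase; by reaction energy is meant the difference between the separate, relaxed molecules of the two sides; the two levels differ in how the energy is computed, not in the structures: the geometries are those of B3LYP-D3(BJ)/def2-SVP. At B3LYP-D3(BJ)/def2-SVP this step's reaction energy is -52.7 kcal/mol; at B3LYP-D3(BJ)/def2-TZVP it is -45.5 kcal/mol: the reaction energy shifts by +7.2 kcal/mol. For this class (134 counted steps), the same change of level shifts the reaction energy by +6.4 kcal/mol in the median, by +5.9 kcal/mol to +7.2 kcal/mol in eight of ten; among those counted, this step lies at the upper end of that span. For a further step of this class, add 6.4 kcal/mol to the value at B3LYP-D3(BJ)/def2-SVP, and the result estimates that step's reaction energy at B3LYP-D3(BJ)/def2-TZVP, give or take 0.8 kcal/mol, as far as that span reaches from the median; the margin is on the shift between the two levels alone, not on how accurate either level is. Applied to this step, the rule turns -52.7 kcal/mol into -46.3 kcal/mol (plus 6.4 kcal/mol), against -45.5 kcal/mol at B3LYP-D3(BJ)/def2-TZVP; the two values lie 0.8 kcal/mol apart, inside the margin. This step's reaction energy is better taken from ωB97M-V/def2-TZVP, which on the same geometries gives -53.8 kcal/mol.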